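Student: If a paper quotes one barrier for this cycloaddition, how high is that barrier at the other levels?

Tutor: Let us begin with the molecules as drawn. The first reactant is `COC(=O)[N-:1][N+:6](C)=[CH2:9]`. In it N1 carries the formal negative charge and is attached to the carbonyl carbon of a methyl carbamate group. Its neighbour N6 carries the formal positive charge, bears a methyl group, and is doubly bonded to the methylene carbon C9. The second reactant is propene, `C[CH:7]=[CH2:3]`, where C7 bears the methyl group and C3 is the unsubstituted methylene end.

The product is `COC(=O)[N:1]1[N:6](C)[CH2:9][CH2:3][C@H:7]1C`, a saturated five-membered ring that holds both nitrogen atoms. Two bonds form to close it. C9-C3 forms between the two methylene carbons, and N1-C7 forms between the anionic nitrogen and the methyl-bearing alkene carbon. Within the partners, C9-N6 drops to a single bond and C3-C7 drops to a single bond as well. The saddle point that the calculation located has the endo shape.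

The saddle point and the minima on both sides were optimised at B3LYP-D3(BJ)/def2-SVP, and every other level is a single point on those structures. What does each level make of the climb? What does each make of the energy released? And how far does each barrier stand from that of the geometry's own level?

A convention comes ahead of any energy: energies are given in electronic energy at B3LYP-D3(BJ)/def2-SVP in the gas phase, unless something else is named, and a barrier is counted from the separated molecules.

Now the barriers, one level after another: keeping the structures of the saddle point and of the minima on both sides as B3LYP-D3(BJ)/def2-SVP gave them, the barrier in electronic energy above the separated molecules in the gas phase is 0.7 kcal/mol at B3LYP-D3(BJ)/def2-SVP, 0.8 kcal/mol at B3LYP-D3(BJ)/6-31G(d), 5.3 kcal/mol at M06-2X/6-311+G(d,p), 6.5 kcal/mol at ωB97M-V/def2-TZVP, 5.4 kcal/mol at ωB97X-D/6-311+G(d,p) and 2.9 kcal/mol at ωB97X-D/def2-SVP.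

The reaction energies deserve a paragraph of their own. At the geometry's own level the ring closure comes with a reaction energy of -50.9 kcal/mol in electronic energy between the separate, relaxed molecules of the two sides at B3LYP-D3(BJ)/def2-SVP in the gas phase. With the other basis set the computed value is a reaction energy of -50.4 kcal/mol in electronic energy between the separate, relaxed molecules of the two sides at B3LYP-D3(BJ)/6-31G(d)//B3LYP-D3(BJ)/def2-SVP in the gas phase. Next stands a reaction energy of -52.7 kcal/mol in electronic energy between the separate, relaxed molecules of the two sides at M06-2X/6-311+G(d,p)//B3LYP-D3(BJ)/def2-SVP in the gas phase. After that comes a reaction energy of -52.6 kcal/mol in electronic energy between the separate, relaxed molecules of the two sides at ωB97M-V/def2-TZVP//B3LYP-D3(BJ)/def2-SVP in the gas phase. The two remaining levels give a reaction energy of -53.8 kcal/mol in electronic energy between the separate, relaxed molecules of the two sides at ωB97X-D/6-311+G(d,p)//B3LYP-D3(BJ)/def2-SVP in the gas phase and a reaction energy of -60.0 kcal/mol in electronic energy between the separate, relaxed molecules of the two sides at ωB97X-D/def2-SVP//B3LYP-D3(BJ)/def2-SVP in the gas phase.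

Finally the shifts of the barrier, in the same order of levels. To start, in electronic energy in the gas phase, the change from B3LYP-D3(BJ)/def2-SVP to B3LYP-D3(BJ)/6-31G(d)//B3LYP-D3(BJ)/def2-SVP moves the barrier, counted from the separated molecules, by 0.1 kcal/mol, which counts as about the same. Then, in electronic energy in the gas phase, the change from B3LYP-D3(BJ)/def2-SVP to M06-2X/6-311+G(d,p)//B3LYP-D3(BJ)/def2-SVP raises the barrier, counted from the separated molecules, by 4.6 kcal/mol. Further, in electronic energy in the gas phase, the change from B3LYP-D3(BJ)/def2-SVP to ωB97M-V/def2-TZVP//B3LYP-D3(BJ)/def2-SVP raises the barrier, counted from the separated molecules, by 5.8 kcal/mol. Likewise, in electronic energy in the gas phase, the change from B3LYP-D3(BJ)/def2-SVP to ωB97X-D/6-311+G(d,p)//B3LYP-D3(BJ)/def2-SVP raises the barrier, counted from the separated molecules, by 4.7 kcal/mol. And to close the series, in electronic energy in the gas phase, the change from B3LYP-D3(BJ)/def2-SVP to ωB97X-D/def2-SVP//B3LYP-D3(BJ)/def2-SVP raises the barrier, counted from the separated molecules, by 2.2 kcal/mol.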